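Question: when the amine oxide `C[C:2]([CH3:5])([CH2:7]C(F)F)[N+:1](C)(C)[O-:3]` loses its nitrogen group, which hydrogen goes to the oxygen, one from a methyl group on C2 or one from the methylene group on C2, and what does the calculation say about the two paths?

Start with the drawing. C2 bears four groups: the positively charged nitrogen N1, two methyl groups and a methylene group. N1 bears two methyl groups of its own and the negatively charged oxygen O3. The methylene carbon carries a difluoromethyl group, while the methyl carbons on C2 carry hydrogens alone. The hydrogens in question stand on carbons bonded to C2.

One path is the methyl hydrogen path, `C[C:2](CC(F)F)([CH3:5])[N+:1](C)(C)[O-:3]>>C[C:2](CC(F)F)=[CH2:5].C[N:1](C)[OH:3]`. Here H5-O3 forms, while H5-C5 and C2-N1 break; C5-C2 rises to a double bond, and the products are `C=C(C)CC(F)F` and `CN(C)O`. The other is the methylene hydrogen path, `C[C:2](C)([CH2:7]C(F)F)[N+:1](C)(C)[O-:3]>>C[C:2](C)=[CH:7]C(F)F.C[N:1](C)[OH:3]`. Here H7-O3 forms, while H7-C7 and C2-N1 break; C7-C2 rises to a double bond, and the products are `C[C:2](C)=[CH:7]C(F)F` and the same hydroxylamine `C[N:1](C)[OH:3]`. The two paths share the break of C2-N1 and differ in the carbon that gives up its hydrogen: C5 carries only hydrogens beside C2, whereas C7 carries the difluoromethyl group.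

Three questions are open. How far have the changing bonds come at each transition state? How high is each barrier? What sets the two transition states apart?

For the progress of the bonds, bond orders are Wiberg bond orders in the IAO basis, at B3LYP-D3(BJ)/def2-SVP. Begin with the bonds around H5. H5-O3 has covered 41% of the way to its product bond order at the transition state of the methyl hydrogen path, and H5-C5 has covered 43% of the way to its product bond order. Then comes the bond to nitrogen. C2-N1 has covered 58% of the way to its product bond order. For this path as a whole, on average the three forming and breaking bonds stand at 47% of their change in bond order.

The same look goes to the methylene hydrogen path, where the hydrogen is H7 and the carbon that gives it up is C7. H7-O3 has covered 46% of the way to its product bond order at the transition state of the methylene hydrogen path, and H7-C7 has covered 48% of the way to its product bond order. At the nitrogen end, C2-N1 has covered 52% of the way to its product bond order. For this path as a whole, on average the three forming and breaking bonds stand at 48% of their change in bond order.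

Now the heights. The level is ωB97M-V/def2-TZVP//B3LYP-D3(BJ)/def2-SVP in the gas phase, the energies are given in electronic energy and a barrier is counted from the reactant at its lowest located minimum, unless something else is named. In the calculation, from the methyl hydrogen path to the methylene hydrogen path the barrier in electronic energy above the reactant at its lowest located minimum at ωB97M-V/def2-TZVP//B3LYP-D3(BJ)/def2-SVP in the gas phase goes down by 4.1 kcal/mol, from 26.8 kcal/mol to 22.7 kcal/mol. On that gap, the methylene hydrogen path is favoured over the methyl hydrogen path, of the paths computed.

What sets the transition states apart? Start with where they stand on the path: the transition state is central in both paths. Does the overall progress differ between them? The mean share of their change in bond order that the three forming and breaking bonds have made at the transition state of the methyl hydrogen path, 47%, and that at the transition state of the methylene hydrogen path, 48%, are about the same. Is C2-N1 equally advanced on both paths? The share of its change in bond order that C2-N1 has made at the transition state of the methyl hydrogen path, 58%, is larger than that at the transition state of the methylene hydrogen path, 52%. And the two bonds to the moving hydrogen? At the transition state of the methyl hydrogen path, H5-C5 and H5-O3 are about equally far along, and at the transition state of the methylene hydrogen path, H7-C7 and H7-O3 are about equally far along. On the methylene hydrogen path the comparison extends to the bond to nitrogen: at the transition state of the methylene hydrogen path, C2-N1 and H7-C7 are about equally far along. How evenly do the three bonds change on each path? The synchronicity at the transition state of the methyl hydrogen path, 0.89, is smaller than that at the transition state of the methylene hydrogen path, 0.97.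

Turning from the saddle points to the separate products, the reaction energy in electronic energy between the separate, relaxed molecules of the two sides at ωB97M-V/def2-TZVP//B3LYP-D3(BJ)/def2-SVP in the gas phase on the methylene hydrogen path, 5.7 kcal/mol, is higher than that on the methyl hydrogen path, 4.4 kcal/mol. A last comparison of the two barriers comes from the method of the geometries: the barrier in electronic energy above the reactant at its lowest located minimum at B3LYP-D3(BJ)/def2-SVP in the gas phase on the methylene hydrogen path, 13.7 kcal/mol, is lower than that on the methyl hydrogen path, 16.9 kcal/mol.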